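Notes to self. The forecaster had the structures, the bonds that change, the method and the medium. Every number of the calculation stayed hidden from it. The step as drawn: `COc1ccc(-[c:2]2[n:11][n:1][cH:3][n:4][n:7]2)cc1.C[C:6]#[CH:8]>>COc1ccc([C@@:2]23[N:11]=[N:1][C@@H:3]([N:4]=[N:7]2)[CH:8]=[C:6]3C)cc1`. The step drawn here, read from left to right, is a Diels-Alder reaction of an azine with an alkyne. Partner A is `COc1ccc(-[c:2]2[n:11][n:1][cH:3][n:4][n:7]2)cc1`, which bears N1, C2, C3, N4, N7 and N11, and partner B is `[CH:8]#[C:6]C`, which bears C6 and C8.

Reading the drawing: C2 carries the methoxyphenyl group and C3 carries a hydrogen. C6 carries the methyl group and C8 carries a hydrogen. C2-C6 and C3-C8 are the two new bonds. N7-N4 and N11-N1 each rises to a double bond. C2-N7, C2-N11, N4-C3 and N1-C3 each drops to a single bond. C6-C8 is drawn double in the product.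

Now the forecast. The forecaster reasoned that partner A should react well because its low-lying empty orbital would pair with the filled alkyne orbital. It also reasoned that alkynes would be poorer dienophiles than alkenes. It expected a further cost from tightening two partners into a single cyclic arrangement. The two new bonds were expected to differ. The forecaster reasoned that C3-C8 would form earlier because it would join the hydrogen-bearing ring carbon to the terminal alkyne carbon. It expected C3-C8 to be the shorter of the two at the transition state. The forecaster thought the aryl group on C2 and the methyl group on C6 would delay C2-C6. It argued that polarization of the alkyne toward its terminal carbon would delay that bond as well. The forecaster concluded that the transition state would be central because both distances would still be beyond a full bond and the ring would be only partly disrupted.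

On to the calculation. The path runs in one stage, through a saddle point with a single imaginary frequency of 492i cm-1.

Start with the bond at the hydrogen-bearing ring carbon. The optimised structure shows a C3-C8 distance of 1.98 Å at the transition state. The forecast of 2.15 Å for C3-C8 came out 0.17 Å too long.

Over on the aryl side, the same structure shows a C2-C6 distance of 2.44 Å. The forecast of 2.40 Å for C2-C6 came out 0.04 Å too short, which counts as a hit. For scale, the path ends with a C3-C8 distance of 1.49 Å at the product end of the path and a C2-C6 distance of 1.51 Å.

Next, the bonding itself: bond orders are Wiberg bond orders in the IAO basis and charges are IAO charges, at B3LYP-D3(BJ)/def2-SVP. The saddle-point structure has C2-C6 with a bond order of 0.22 at the transition state and C3-C8 with a bond order of 0.43. The nitrogen pairs come with N7-N4 with a bond order of 1.60 and N11-N1 with a bond order of 1.60. The alkyne unit has C6-C8 with a bond order of 2.44. At the transition state, C2-C6 is less advanced than C3-C8, and the computed motion agrees in form: C3-C8 makes up 74% of the stretching of the two forming bonds in the imaginary mode. C2-C6 has made 22% of its change in bond order at the transition state, and C3-C8 has made 41% of its change in bond order. The two forming bonds have made 32% of their change in bond order on average. The blind forecast that the transition state would be central does not hold: the transition state is early.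

Charge next: partner A has taken up 0.12 e of charge at the transition state, and partner B has given up 0.12 e of charge at the transition state.

Energies come last, since the forecast's barrier is still open. Unless something else is named, an energy here is a free energy (low modes after Grimme, 1 M) at ωB97M-V/def2-TZVP on geometries from B3LYP-D3(BJ)/def2-SVP in the gas phase and a barrier is counted from the complex of the two partners. The bill starts with 18.0 kcal/mol of electronic energy to distort partner A into its transition-state shape at B3LYP-D3(BJ)/def2-SVP in the gas phase. Partner B needs 11.9 kcal/mol of electronic energy to distort partner B into its transition-state shape at B3LYP-D3(BJ)/def2-SVP in the gas phase. Against those costs stands an electronic interaction energy of -16.0 kcal/mol between the two distorted partners at the transition state at B3LYP-D3(BJ)/def2-SVP in the gas phase. The 18.0 kcal/mol of electronic energy to distort partner A, the 11.9 kcal/mol of electronic energy to distort partner B and the electronic interaction energy of -16.0 kcal/mol between them add up to the barrier of 13.9 kcal/mol in electronic energy above the separated molecules at B3LYP-D3(BJ)/def2-SVP in the gas phase.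

Across the whole step the calculation has a reaction energy that comes to -25.1 kcal/mol between the minima at the two ends of the path, in free energy (low modes after Grimme, 1 M) at ωB97M-V/def2-TZVP//B3LYP-D3(BJ)/def2-SVP in the gas phase.

The climb itself comes to a barrier of 26.1 kcal/mol above the complex of the two partners, in free energy (low modes after Grimme, 1 M) at ωB97M-V/def2-TZVP//B3LYP-D3(BJ)/def2-SVP in the gas phase. The blind forecast of 26.0 kcal/mol for the barrier in free energy (low modes after Grimme, 1 M) above the complex of the two partners at ωB97M-V/def2-TZVP//B3LYP-D3(BJ)/def2-SVP in the gas phase came out 0.1 kcal/mol too low, which counts as a hit.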